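`OC[c:3]1[n:7][n:5][cH:11][n:10][n:8]1.C[C:1]#[CH:4]`

I start with the ring. It has six atoms, four nitrogens and two carbons. C3 carries the hydroxymethyl group and C11 carries a hydrogen. Each of these two carbons has two ring nitrogens next to it. In the alkyne, C1 carries the methyl group and C4 carries a hydrogen. I write the step down as drawn: `OC[c:3]1[n:7][n:5][cH:11][n:10][n:8]1.C[C:1]#[CH:4]>>C[C:1]1=[CH:4][C@:3]2(CO)[N:7]=[N:5][C@H:11]1[N:10]=[N:8]2`. As drawn, from left to right, this step is a Diels-Alder reaction of an azine with an alkyne.

Two bonds form, C3-C4 and C11-C1. The ring turns into a bridged bicycle. N7-N5 and N8-N10 rise to double bonds. C3-N7, C3-N8, N5-C11 and N10-C11 drop to single bonds, and C1-C4 drops from a triple to a double bond.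

How high should the climb be? The forecaster reasoned that the hydroxymethyl group would neither donate nor withdraw strongly. It reasoned that the ring would stay a good acceptor. The forecaster reasoned that the methyl group on C1 would help the pairing slightly. The forecaster argued that propyne was an unactivated alkyne. It expected the triple bond to pay for bending at the saddle point.

And the energy released? The forecaster reasoned that two new carbon-carbon sigma bonds would make the step clearly favourable. It expected the ring's lost stabilization to offset part of that gain. It expected the weak nitrogen-nitrogen double bonds of the product to offset some as well.

Now I need a number, so I fix the terms. Unless something else is named, an energy here is an electronic energy at ωB97M-V/def2-TZVP on geometries from B3LYP-D3(BJ)/def2-SVP in the gas phase and a barrier is counted from the separated molecules. I commit to the separated partners as my zero, and the calculation gives a barrier that comes to 14.9 kcal/mol above the separated molecules, in electronic energy at ωB97M-V/def2-TZVP//B3LYP-D3(BJ)/def2-SVP in the gas phase. On that height, the blind forecast of 22.0 kcal/mol for the barrier in electronic energy above the separated molecules at ωB97M-V/def2-TZVP//B3LYP-D3(BJ)/def2-SVP in the gas phase turned out 7.1 kcal/mol too high.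

But where do I count from? The two partners also form a complex at the reactant end of the path. From that minimum I get a barrier that comes to 20.3 kcal/mol above the complex of the two partners, in electronic energy at ωB97M-V/def2-TZVP//B3LYP-D3(BJ)/def2-SVP in the gas phase.

I want the gap between the two zeros too. Counted from the complex of the two partners the barrier in electronic energy at B3LYP-D3(BJ)/def2-SVP in the gas phase is 8.3 kcal/mol higher than counted from the separated molecules. One caution: in a basis of this size each partner borrows the other's basis functions once the two are close, which lowers the complex and the transition state by a few kcal/mol against the separated molecules (basis-set superposition).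

Next question: what does the method do? I keep the geometries and swap only the energy evaluation. With the saddle point and the minima on both sides kept as optimised at B3LYP-D3(BJ)/def2-SVP, the barrier in electronic energy above the separated molecules in the gas phase comes to 10.7 kcal/mol at B3LYP-D3(BJ)/def2-SVP, 17.1 kcal/mol at B3LYP/6-31G(d), 15.7 kcal/mol at ωB97X-D/6-311+G(d,p), 14.3 kcal/mol at ωB97X-D/def2-SVP and 14.9 kcal/mol at ωB97M-V/def2-TZVP.

I go through the shifts one at a time. With B3LYP-D3(BJ)/def2-SVP as the reference, B3LYP/6-31G(d)//B3LYP-D3(BJ)/def2-SVP gives a barrier, counted from the separated molecules, that is 6.4 kcal/mol higher, in electronic energy in the gas phase. On to the range-separated functional with the large basis. With B3LYP-D3(BJ)/def2-SVP as the reference, ωB97X-D/6-311+G(d,p)//B3LYP-D3(BJ)/def2-SVP gives a barrier, counted from the separated molecules, that is 5.0 kcal/mol higher, in electronic energy in the gas phase. Now the same functional with the small basis. With B3LYP-D3(BJ)/def2-SVP as the reference, ωB97X-D/def2-SVP//B3LYP-D3(BJ)/def2-SVP gives a barrier, counted from the separated molecules, that is 3.6 kcal/mol higher, in electronic energy in the gas phase.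

Last comes the continuum medium. I take the polar solvent. The barrier, counted from the separated molecules, rises by 3.2 kcal/mol on the way from the gas phase into the SMD (solvation model based on density) continuum model of acetonitrile, at B3LYP-D3(BJ)/def2-SVP, in electronic energy. The other solvent comes with two models, and I take them in turn. The barrier, counted from the separated molecules, rises by 3.6 kcal/mol on the way from the gas phase into the SMD (solvation model based on density) continuum model of toluene, at B3LYP-D3(BJ)/def2-SVP, in electronic energy. The barrier, counted from the separated molecules, moves by 0.6 kcal/mol on the way from the gas phase into a conductor-like polarizable continuum model of toluene, at B3LYP-D3(BJ)/def2-SVP, in electronic energy: the two values count as about the same.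

Where does the step lead? The path ends with a reaction energy that comes to -35.1 kcal/mol between the minima at the two ends of the path, in electronic energy at ωB97M-V/def2-TZVP//B3LYP-D3(BJ)/def2-SVP in the gas phase. The geometry's own method gives a reaction energy that comes to -32.2 kcal/mol between the minima at the two ends of the path, in electronic energy at B3LYP-D3(BJ)/def2-SVP in the gas phase. The separate molecules give a reaction energy that comes to -40.5 kcal/mol between the separate, relaxed molecules of the two sides, in electronic energy at ωB97M-V/def2-TZVP//B3LYP-D3(BJ)/def2-SVP in the gas phase. The blind forecast of -28.0 kcal/mol for the reaction energy in electronic energy between the separate, relaxed molecules of the two sides at ωB97M-V/def2-TZVP//B3LYP-D3(BJ)/def2-SVP in the gas phase turned out 12.5 kcal/mol too high.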